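`CC(C)/[CH:4]=[S+:1]/[O-:2].c1cc([CH:5]=[CH2:6])cs1`

The bonds to be made are C4-C6 and O2-C5, in this reaction as drawn: `CC(C)/[CH:4]=[S+:1]/[O-:2].c1cc([CH:5]=[CH2:6])cs1>>CC(C)[C@@H:4]1[S:1][O:2][C@H:5](c2ccsc2)[CH2:6]1`. As drawn, from left to right, this step is a 1,3-dipolar cycloaddition of a sulfine (a thiocarbonyl oxide) to an alkene. This sulfine has two forms, and this step starts from the one with the larger group on carbon across from the oxygen; its barrier and reaction energy count from that form alone.

In the sulfine, C4 is double-bonded to S1, and S1 carries O2. As drawn, S1 bears a positive formal charge and O2 a negative one. C4 holds one hydrogen and an isopropyl group, whose central carbon is joined to C4 and carries two methyl groups. The alkene is a vinylthiophene. Its thiophene ring has four carbons and one sulfur, and the vinyl group, C5 and C6, is attached at a ring carbon once removed from that sulfur. C5 is the inner vinyl carbon, with one hydrogen and the thiophene ring on it. C6 is the methylene end, with two hydrogens. The new bonds join the methylene end to the carbon end of the sulfine and the oxygen end of the sulfine to the inner vinyl carbon. C4-S1 drops to a single bond, and C6-C5 drops to a single bond. The product is a neutral five-membered ring of S1, O2, C5, C6 and C4, with no formal charges. C4 now bears the isopropyl group and C5 the thiophene ring, each with one hydrogen, and both are stereocentres as drawn.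

B3LYP-D3(BJ)/def2-SVP for energies, geometries and harmonic frequencies alike, ideal gases at 298.15 K and 1 atm each; in this class two molecules meet at the saddle point, and barriers count from the separated molecules. Three terms lead from the electronic barrier to the free energy of activation: zero-point energy, thermal enthalpy, and minus the temperature times the entropy, each as a change. For this step the calculation gives 3.0 kcal/mol in electronic energy and 18.0 kcal/mol in free energy: its correction is +15.0 kcal/mol. By itself the entropy term is +14.1 kcal/mol: two molecules that moved freely are one unit at the saddle point, and that motion is now vibration. 491 of this class's steps give a median correction of +14.9 kcal/mol; their middle four fifths span +14.0 kcal/mol to +15.8 kcal/mol; the step told here lies inside that range. On a further step of the class add 14.9 kcal/mol to the electronic barrier and keep a margin of 0.9 kcal/mol: that held in at least four of five counted steps. 3.0 kcal/mol plus 14.9 kcal/mol makes 17.9 kcal/mol; computed: 18.0 kcal/mol; the gap, 0.1 kcal/mol, lies inside the margin. The def2-SVP basis is too small for the bonds of oxidised sulfur. On the same geometries the more reliable ωB97M-V/def2-TZVP gives this step an electronic barrier of 14.4 kcal/mol.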